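In `Clc1cccc(-[c:2]2nc[cH:5][n:3][n:6]2)c1.c1coc([C:9]#[CH:1])n1>>Clc1cccc(-[c:2]2nc[cH:5][c:9](-c3ncco3)[cH:1]2)c1.[N:3]#[N:6]`, a chlorophenyl group sits on C2 of the triazine, a hydrogen on C5, an oxazole ring on C9 of the alkyne and a hydrogen on C1. The step drawn here, read from left to right, is a Diels-Alder reaction of a triazine or pyridazine with an alkyne in which dinitrogen leaves in the same kinetic step. From the saddle point the path followed at this level leads down to the aromatic ring and dinitrogen and passes the bicyclic adduct's geometry without stopping at a minimum. The first reactant, `Clc1cccc(-[c:2]2nc[cH:5][n:3][n:6]2)c1`, is a triazine: a six-membered ring of three nitrogens and three carbons. Its chlorophenyl group has the chlorine meta to the bond that joins the two rings. Within the triazine, C2 stands between N6 and an unlabelled ring nitrogen, while C5 stands between N3 and an unlabelled ring carbon. N3 and N6 are bonded to each other. The second reactant, `[CH:1]#[C:9]c1ncco1`, is a terminal alkyne with a triple bond between C1 and C9. Its oxazole is a five-membered ring, and C9 is attached to the oxazole carbon that lies between the ring oxygen and the ring nitrogen. On the product side stand `Clc1cccc(-[c:2]2[cH:1][c:9](-c3ncco3)[cH:5]cn2)c1`, a pyridine that carries the chlorophenyl group and the oxazole ring, and `[N:3]#[N:6]`, dinitrogen, in which N3 and N6 share a triple bond. Two bonds form: C2-C1 joins the chlorophenyl-bearing carbon to the hydrogen-bearing end of the alkyne, and C5-C9 joins the hydrogen-bearing triazine carbon to the oxazole-bearing end. Two bonds break, C2-N6 and N3-C5. The new ring runs from C2 through the unlabelled nitrogen and carbon to C5, then on through C9 and C1. Electronic energies in the gas phase are used throughout; a reaction energy is the difference between the separate, relaxed molecules of the two sides; both levels are run on one set of geometries, from B3LYP-D3(BJ)/def2-SVP. At B3LYP/def2-SVP this step's reaction energy is -98.9 kcal/mol; at B3LYP-D3(BJ)/def2-SVP it is -102.3 kcal/mol: a shift of -3.4 kcal/mol. Among the 156 steps counted for this class, the shift has a median of -3.9 kcal/mol, eight of ten from -5.6 kcal/mol to -2.8 kcal/mol; among those counted, this step lies inside that span. For a further step of this class, the estimate of the reaction energy at B3LYP-D3(BJ)/def2-SVP is the value at B3LYP/def2-SVP less 3.9 kcal/mol, with a margin of 1.7 kcal/mol, that span's farthest reach from its median; such a margin covers the move from one level to the other and says nothing of the error left at the second. On this step: -98.9 kcal/mol less 3.9 kcal/mol gives -102.8 kcal/mol; the calculation at B3LYP-D3(BJ)/def2-SVP has -102.3 kcal/mol; the two values lie 0.5 kcal/mol apart, inside the margin.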